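Which bonds change in `O=C1c2ccccc2S[C@H](c2ccccc2)[C:4]1=[CH2:8].C1CC[CH:7]CC1>>O=C1c2ccccc2S[C@H](c2ccccc2)[C:4]1[CH2:8][CH:7]1CCCCC1`, what do they look like at the transition state, and what is the barrier?

In the substrate, C4 is a ring carbon bonded to the carbonyl carbon and to the ring carbon that bears the phenyl group and the sulfur atom, and it carries a double bond to C8. C8 is a methylene end with two hydrogens and no other group. In the cyclohexyl radical, C7 is the ring carbon with one hydrogen and the unpaired electron.

The step is an attack of a carbon radical on the methylene end of an alkene that bears a carbonyl group.

C8-C7 is the one new bond, and C8-C4 becomes single. In the product as drawn, the unpaired electron sits on C4, next to the carbonyl group.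

How close are C8 and C7 at the transition state, and how much has C8-C4 changed there? The computed structure shows a C8-C7 distance of 2.40 Å at the saddle, together with C8-C4 measuring 1.35 Å in the transition state. For comparison, the calculation returns C8-C4 of length 1.33 Å in the path's first minimum and C8-C4 at 1.49 Å at the path's product end. The new bond stands as C8-C7 at 1.55 Å at the product end of the path.

What is the barrier, and where does the step finish? For the energies, the scale is gas-phase electronic energy, from the partners' complex. Behind both energies and geometries stands OrbMol v2, which is a neural network potential. The addition faces a barrier that comes to 2.4 kcal/mol. The step closes with a -30.6 kcal/mol reaction energy from one end of the path to the other. A single arrangement and conformer of the partners was followed, and a lower one may exist. The potential approximates ωB97M-V with def2-TZVPD.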